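How far apart do the two calculated barriers of this ring-opening step lie, and what should I allow for on a next step of its kind?

Let us take it patiently, beginning with the groups that the drawing puts on and next to the reacting atoms: `C[C:8]1([OH:7])C(O)[CH2:3]1.N[CH:2]=[O:9]>>C[C:8](C(O)[CH2:3][CH:2](N)[OH:9])=[O:7]`. A class here gathers steps in which the same bonds change; in this step a carbon-carbon bond forms, a hydrogen-oxygen bond forms, a carbon-carbon bond breaks, a hydrogen-oxygen bond breaks, a carbon-oxygen single bond becomes a double bond and a carbon-oxygen double bond becomes a single bond; its fellow members are steps that start from two molecules, from a public data set, recomputed here. Membership goes by the changing bonds and by which of them share an atom, not by what else the molecules bear; the largest member has 10 non-hydrogen atoms.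

One molecule, `C[C:8]1([OH:7])[CH2:3]C1O`, is a cyclopropane. Its ring carbon C8 bears a methyl group and the hydroxyl group O7-H7. The neighbouring ring carbon, which carries no label, bears another hydroxyl group, and the remaining ring carbon, C3, is a methylene. The other molecule, `N[CH:2]=[O:9]`, is formamide: C2 bears an amino group and one hydrogen and is doubly bonded to O9. In this step the ring bond C3-C8 breaks and the new bond C2-C3 forms. O7-H7 breaks and O9-H7 forms. C8-O7 rises to a double bond and C2-O9 drops to a single bond. At the saddle point the reacting atoms C2, C3, C8, O7, H7 and O9 form a ring of six atoms. The product is an open chain: C8 is now a ketone carbon with O7 as its carbonyl oxygen, and C2 bears the amino group and the new hydroxyl group O9-H7.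

Electronic energies in the gas phase, barriers from the separated molecules; both levels on geometries from B3LYP-D3(BJ)/def2-SVP. At B3LYP/def2-SVP this step's barrier is 31.3 kcal/mol, at B3LYP-D3(BJ)/def2-SVP 25.2 kcal/mol: a move by -6.1 kcal/mol. That move has a median of -6.4 kcal/mol in its class (119 steps computed alike) and runs from -8.1 kcal/mol to -5.0 kcal/mol in eight of ten: this step lies inside that span. Take the barrier at B3LYP/def2-SVP of a next step computed alike and add the median of its class; the barrier at B3LYP-D3(BJ)/def2-SVP should lie within 1.7 kcal/mol of that: eight of ten or more of the counted steps lay inside. With nothing added this step's barriers at B3LYP/def2-SVP and at B3LYP-D3(BJ)/def2-SVP lie 6.1 kcal/mol apart; the sum with the median, 24.9 kcal/mol, is 0.3 kcal/mol off, within the allowance. This step is one of the 119 steps counted.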